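Which bonds change in the step `COc1ccccc1[N:5]1[CH2:8][C:1](C)(C)[C:2]1=O>>COc1ccccc1[N:5]=[C:2]=O.C[C:1](C)=[CH2:8]`, what does its barrier come to in two kinds of calculation, and what is to be allowed for on a next step of its class?

C1-C2 breaks, C8-N5 breaks, C1-C8 rises to a double bond and N5-C2 rises to a double bond. The step drawn here, read from left to right, is a [2+2] cycloreversion of a beta-lactam to an alkene and an isocyanate.

The reactant holds one four-membered ring, which runs N5, C8, C1, C2 and closes back onto N5. N5 is the amide nitrogen of that ring, and outside the ring it carries an ortho-methoxyphenyl group: a benzene ring with a methoxy group on the carbon next to the one bonded to N5. C8 is a methylene carbon with two hydrogens. C1 is a quaternary carbon bearing two methyl groups and no hydrogen. C2 is the carbonyl carbon, doubly bonded to an oxygen outside the ring. The two bonds that break share no atom, and one molecule therefore gives two, each made of one pair of ring atoms: N5 with C2, and C1 with C8. In the isocyanate, C2 stands between two double bonds, one to N5 and one to its oxygen, and N5 now has two neighbours, the aryl carbon and C2. In the alkene, C1 and C8 are joined by the new double bond, with C8 as a methylene end.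

The geometries come from B3LYP-D3(BJ)/def2-SVP; the barriers, electronic energies in the gas phase, count from the reactant at its lowest located minimum. 56.1 kcal/mol at B3LYP-D3(BJ)/def2-SVP, 59.4 kcal/mol at ωB97M-V/def2-TZVP: this step's barrier moves by +3.3 kcal/mol between the two. Eight of ten of the 46 steps of its class computed alike show a move between +1.4 kcal/mol and +4.7 kcal/mol, with a median of +2.3 kcal/mol: this step lies inside that span. A median move of +2.3 kcal/mol is less than the scatter around it: the allowance counts for more than the median; the class's median added to the barrier at B3LYP-D3(BJ)/def2-SVP estimates the barrier at ωB97M-V/def2-TZVP for a next step computed alike, 2.4 kcal/mol being the allowance: the sum lay that near in eight of ten or more of the steps counted. With nothing added this step's barriers at B3LYP-D3(BJ)/def2-SVP and at ωB97M-V/def2-TZVP lie 3.3 kcal/mol apart; after the median is added the sum, 58.4 kcal/mol, stands 1.0 kcal/mol away, within the allowance. None of the 46 steps counted is this step.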